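We take the reaction `[H]/N=[C:1](/[NH2:6])[NH:5][C:2]#N>>N=[C:1]=[NH:5].N#[C:2][NH2:6]` and ask two things: how high is the barrier above the reactant, and which of N6-C2 and C1-N6 is further along at the transition state? The convention for the answer comes next. The energies are electronic energies at B3LYP-D3/TZVP in the gas phase, each side as the set optimised it, each molecule on its own: the energies and the saddle point come from the RGD1 data set, which assigned the saddle point to this reaction with a trained classifier and reports no path followed from it at a DFT level. Ours are the bond orders (Wiberg, IAO basis) and the IAO charges, at B3LYP-D3(BJ)/def2-SVP on the set's geometries.

Let us read the structures. In the reactant, C1 carries an imino nitrogen, the amino nitrogen N6 and the nitrogen N5, and N5 in turn holds the cyano carbon C2. On the product side C2 sits on N6, and C1 keeps N5 and the imino nitrogen in a cumulated unit. So N6-C2 forms, while N5-C2 breaks and C1-N6 breaks. The atoms C1, N5, C2 and N6 close a ring of four atoms at the transition state, in which the cyano group changes hands between the two nitrogens.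

What does that ring look like? The optimised saddle point has N6-C2 at 1.47 Å and N5-C2 at 1.87 Å and C1-N6 at 1.56 Å at the transition state. How far has the new bond come, and how far the bond that releases N6 from C1? By the bond orders, N6-C2 has made 72% of its change in bond order, whereas C1-N6 has made 35% of its change in bond order. Set side by side, at the transition state, N6-C2 is further along than C1-N6. Where does the saddle point stand between the two sides? Here the three forming and breaking bonds have made 56% of their change in bond order on average at the transition state, and this is a central transition state.

Now, what does the four-membered ring cost? The calculation gives a barrier of 64.8 kcal/mol above the reactant. And what is the energy balance of the whole reaction? The computed energies yield a reaction energy that comes to 18.8 kcal/mol. For the way back there is a reverse barrier above the separate products that comes to 46.1 kcal/mol.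

In short: a barrier of 64.8 kcal/mol above the reactant at B3LYP-D3/TZVP; N6-C2 further along than C1-N6 at the transition state.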